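What is drawn, before anything is claimed? The reaction as drawn is `c1(c(OC)c(OC)cc(c1)-c1nnc(S(C[CH:8]=[CH2:4])(=O)=O)o1)OC.C1([C:9]#[N+:2][O-:6])CCCCC1>>[N:2]1[O:6][C@H:8]([CH2:4][C:9]=1C1CCCCC1)CS(=O)(=O)c1nnc(o1)-c1cc(OC)c(c(c1)OC)OC`. The reaction is a cycloaddition of a nitrile oxide to a terminal alkene.

On the left, the substrate carries an allyl group on a sulfonyl group. C8 is the inner carbon of its double bond and C4 the terminal one. The sulfur also sits on a five-membered ring with two nitrogens and one oxygen, and that ring bears a trimethoxyphenyl group. The cyclohexyl nitrile oxide has C9, N2 and O6 in a row, with the cyclohexyl ring on C9. On the right, C4 and C9 are bonded and C8 and O6 are bonded, so a ring closes. That new ring has five members. What has to be known now is how high the barrier stands and how far apart the reacting atoms stand at the transition state.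

Someone holding only these drawings has to reason from them. The forecaster was given the structures, the bonds that change, the method and the questions, but no number. The forecaster reasoned that a methylene spacer kept the alkene out of conjugation with the sulfonyl group. The sulfonyl group and the oxadiazole ring should lower the alkene orbitals only slightly by induction. The barrier should therefore stay close to that of simple nitrile oxide additions. The forecaster argued that some binding between the partners would be lost at the transition state, which should raise the barrier slightly. The forecaster expected C4-C9 to be the shorter bond at the transition state and C8-O6 to be lengthened further by the substitution at C8.

How large is the barrier, then? Both energies and geometries were produced by OrbMol v2, a neural network potential. The potential approximates ωB97M-V/def2-TZVPD. A small network taught on like steps at the potential's target DFT level corrected geometries and energies alike. Barriers are counted from the two partners' complex, as gas-phase electronic energy. The computation yields an 18.9 kcal/mol barrier. The blind guess of 15.5 kcal/mol for the barrier turned out 3.4 kcal/mol too low. Just one starting arrangement and conformer of the partners was followed.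

And what separates the two sides in energy? Next comes a -39.3 kcal/mol reaction energy, between the two end minima. What do the new bonds look like once the ring is closed? The optimised product has C4-C9 of length 1.51 Å in the path's last minimum and C8-O6 at 1.44 Å at the end of the path.

Now the saddle point, and what can be said of its bonds. The charges and the Wiberg bond orders were taken from GFN2-xTB. The structure carries a C4-C9 bond order of 0.29 in the transition structure and a C8-O6 bond order of 0.20. Among the bonds of the two partners, it also has a C4-C8 bond order of 1.67, a C9-N2 bond order of 2.10 and an N2-O6 bond order of 1.33.

One question remains: how long are the new bonds in that same structure? For the bond to the terminal carbon, the computed geometry shows C4-C9 of length 2.13 Å at the saddle. The forecast of 2.23 Å for C4-C9 came out 0.10 Å too long. For the bond from oxygen to the inner alkene carbon, the same geometry has C8-O6 measuring 2.27 Å at the transition state. The forecast of 2.42 Å for C8-O6 proved 0.15 Å too long.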